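`[OH+]=C([C:4](C(F)(F)F)=[CH2:3])[C:7](C(F)(F)F)=[CH2:1]`

The bonds to be made and changed run between the labelled atoms C1, C3, C4 and C7 of this reaction: `[OH+]=C([C:4](C(F)(F)F)=[CH2:3])[C:7](C(F)(F)F)=[CH2:1]>>OC1=[C:7](C(F)(F)F)[CH2:1][CH2:3][C+:4]1C(F)(F)F`. As drawn, from left to right, this step is a Nazarov cyclisation. The reactant, `[CH2:3]=[C:4](C(=[OH+])[C:7](=[CH2:1])C(F)(F)F)C(F)(F)F`, is a ketone with a proton on its oxygen. The single positive charge as drawn stands on that oxygen, which is double-bonded to a central carbon that carries no label. Two alkene arms hang on this central carbon. In one arm, C4 bears a trifluoromethyl group and is double-bonded to the methylene end C3; in the other, C7 bears a trifluoromethyl group and is double-bonded to the methylene end C1. As drawn, the two arms are identical. Counting along the chain from C3 through C4, the central carbon and C7 to C1 gives five carbons, and the two methylene groups are the ends of that chain. C3-C1 forms between them, a new carbon-carbon bond that closes the chain. C3-C4 drops to a single bond. C7-C1 drops to a single bond. No hydrogen changes its atom in the drawing, and each trifluoromethyl group stays on its carbon. The product, `OC1=[C:7](C(F)(F)F)[CH2:1][CH2:3][C+:4]1C(F)(F)F`, has a new ring of five carbons, with C1 and C3 as its two neighbouring methylene groups. The unlabelled ring carbon now bears a hydroxyl group and is double-bonded to C7, and the positive charge as drawn now stands on C4. The geometries come from B3LYP-D3(BJ)/def2-SVP; the barriers, electronic energies in the gas phase, count from the reactant at its lowest located minimum. This step's barrier reads 20.0 kcal/mol at B3LYP-D3(BJ)/def2-SVP and 18.7 kcal/mol at B3LYP-D3(BJ)/def2-TZVP, a move by -1.3 kcal/mol. That move has a median of -0.4 kcal/mol in its class (133 steps computed alike) and runs from -1.4 kcal/mol to +0.2 kcal/mol in eight of ten: this step lies inside that span. The class's median move, -0.4 kcal/mol, is small: what counts on a next step of this class computed alike is the allowance: the barrier at B3LYP-D3(BJ)/def2-SVP with the median added came within 1.0 kcal/mol of the barrier at B3LYP-D3(BJ)/def2-TZVP in eight of ten or more of these steps. For this step too the sum came within the allowance: 19.6 kcal/mol, 0.9 kcal/mol from its barrier at B3LYP-D3(BJ)/def2-TZVP; with nothing added the two barriers lie 1.3 kcal/mol apart; this step is one of the 133 steps counted.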